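What is the barrier of the step `[H]/N=[CH:2]\C.C=[C:1](C)[O:5]C>>[H]/N=[C:2](\C)[O:5]C.C=[CH:1]C`, how long are the changing bonds at its transition state, and where on the path does that transition state lie?

The forecaster could see only the structures, the bonds that change, the level and the medium; it could see no number of the calculation. Partner A is `[H]/N=[CH:2]\C`, which bears C2 and H2, and partner B is `C=[C:1](C)[O:5]C`, which bears C1 and O5. C1-H2 forms, O5-C2 forms, C2-H2 breaks and C1-O5 breaks. The reacting atoms C2, H2, C1 and O5 form a ring of four atoms at the transition state. The hydrogen and the oxygen change places between the two carbons.

The forecaster judged this exchange orbitally unfavourable. It reasoned that the moving hydrogen and oxygen would both have to stretch beyond bonding distance at once. The forecaster concluded that the barrier should exceed that of a polar addition or a pericyclic shift. It expected C1-H2 and O5-C2 to be still stretched at the transition state. The forecaster reasoned that the product would gain from conjugation of the imine nitrogen with the new carbon-oxygen bond. It expected the step as a whole to be roughly thermoneutral, so the transition state should sit near the middle of the path.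

Now the answer, one question at a time, beginning with the motion at the saddle point. In the calculation, along the path the bonds change in one stage, and the saddle point shows a single imaginary frequency of 1026i cm-1. Of the stretching of the four forming and breaking bonds in the imaginary mode, C1-H2 makes up 50%, and of the stretching of the four forming and breaking bonds in the imaginary mode, C2-H2 makes up 47%. Of the stretching of the four forming and breaking bonds in the imaginary mode, O5-C2 makes up 1%, and of the stretching of the four forming and breaking bonds in the imaginary mode, C1-O5 makes up 1%.

The lengths come next. The path ends with a C1-H2 distance of 1.10 Å at the product end of the path, and the saddle point has a C1-H2 distance of 1.34 Å at the transition state. The forecast of 1.45 Å for C1-H2 came out 0.11 Å too long. On the oxygen side, the path ends with an O5-C2 distance of 1.35 Å at the product end of the path, and the saddle point has an O5-C2 distance of 1.62 Å at the transition state. The forecast of 1.95 Å for O5-C2 came out 0.33 Å too long. For the breaking bonds, the path starts with a C2-H2 distance of 1.10 Å at the reactant end of the path and a C1-O5 distance of 1.37 Å. The saddle point has a C2-H2 distance of 1.50 Å at the transition state and a C1-O5 distance of 1.60 Å.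

The next question is where the saddle point lies on the path. By bond order is meant the Wiberg bond order in the IAO basis, by charge the IAO charge, at B3LYP-D3(BJ)/def2-SVP. The forming bonds appear at the saddle point as C1-H2 with a bond order of 0.49 at the transition state and O5-C2 with a bond order of 0.63. The breaking bonds appear there as C2-H2 with a bond order of 0.34 and C1-O5 with a bond order of 0.65. C1-H2 has covered 52% of the way to its product bond order, and O5-C2 has covered 58% of the way to its product bond order. C2-H2 has covered 64% of the way to its product bond order, and C1-O5 has covered 37% of the way to its product bond order. The four forming and breaking bonds have made 52% of their change in bond order on average. The blind forecast that the transition state would be central holds: the transition state is central.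

The charges of the four ring atoms are worth setting down as well. The moving hydrogen starts with a charge of 0.13 e on H2 at the reactant end of the path and comes to a charge of 0.03 e on H2 at the transition state. Its old carbon starts with a charge of 0.08 e on C2 at the reactant end of the path and comes to a charge of 0.27 e on C2 at the transition state. The moving oxygen starts with a charge of -0.34 e on O5 at the reactant end of the path and comes to a charge of -0.25 e on O5 at the transition state. Its old carbon starts with a charge of 0.22 e on C1 at the reactant end of the path and comes to a charge of 0.15 e on C1 at the transition state.

The orbitals of the two partners follow. Partner A has the HOMO of partner A at -7.1 eV at B3LYP-D3(BJ)/def2-SVP and the LUMO of partner A at 0.0 eV at B3LYP-D3(BJ)/def2-SVP. Partner B has the HOMO of partner B at -6.0 eV at B3LYP-D3(BJ)/def2-SVP and the LUMO of partner B at 0.8 eV at B3LYP-D3(BJ)/def2-SVP. The gap from the HOMO of partner B to the LUMO of partner A at B3LYP-D3(BJ)/def2-SVP, 6.0 eV, is smaller than the gap from the HOMO of partner A to the LUMO of partner B at B3LYP-D3(BJ)/def2-SVP, 7.9 eV.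

That leaves the height of the barrier. The level is ωB97M-V/def2-TZVP//B3LYP-D3(BJ)/def2-SVP in the gas phase and the energies are given in electronic energy, unless something else is named; a barrier is counted from the complex of the two partners. The climb can be split into the cost of distorting each partner and the interaction between the distorted partners. For the two distortions, the electronic distortion energy of partner B at B3LYP-D3(BJ)/def2-SVP in the gas phase, 40.2 kcal/mol, is smaller than that of partner A, 54.5 kcal/mol. Against these costs stands an electronic interaction energy of -10.3 kcal/mol between the two distorted partners at the transition state at B3LYP-D3(BJ)/def2-SVP in the gas phase. As computed, keeping the structures of the saddle point and of the minima on both sides as B3LYP-D3(BJ)/def2-SVP gave them, the barrier in electronic energy above the complex of the two partners in the gas phase is 87.5 kcal/mol at B3LYP-D3(BJ)/def2-SVP, 93.1 kcal/mol at M06-2X/def2-TZVP and 92.7 kcal/mol at ωB97M-V/def2-TZVP. The blind forecast of 58.0 kcal/mol for the barrier in electronic energy above the complex of the two partners at ωB97M-V/def2-TZVP//B3LYP-D3(BJ)/def2-SVP in the gas phase came out 34.7 kcal/mol too low.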